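Look at what sits on the reacting atoms in this step: `COC(=O)[c:6]1[n:4][n:5][cH:10][n:8][n:7]1.COB(OC)[C:9]#[CH:2]>>COB(OC)[C:9]1=[CH:2][C@@H:10]2[N:5]=[N:4][C@@:6]1(C(=O)OC)[N:7]=[N:8]2`. Walk round the ring of the left-hand partner: C6, N4, N5, C10, N8, N7, and back to C6. You see that C6 carries the ester group and C10 carries a single hydrogen, and that each of these two carbons has two ring nitrogens as neighbours: N4 and N7 beside C6, N5 and N8 beside C10. Now the alkyne: C9 carries the boron with its two methoxy groups, and C2 carries a hydrogen.

The step drawn here, read from left to right, is a Diels-Alder reaction of an azine with an alkyne.

What must change? Compare the two sides atom by atom. On the right, C6 is joined to C9 and C10 is joined to C2, so two new bonds form, C6-C9 and C10-C2. C6 and C10 lie opposite each other in the ring, so the carbon pair of the alkyne bridges across it. On the right-hand side C9-C2 is drawn as a double bond, N4-N5 and N7-N8 are drawn as double bonds too, and C6-N4, C6-N7, N5-C10 and N8-C10 are drawn as single bonds. All four nitrogens stay in the drawn molecule. The boron group ends up on C9, right beside the ester-bearing C6, and the hydrogen on C2 stands beside the hydrogen on C10.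

So far you need only a pencil. For the rest you need the calculation. For the walk along the path, unless the sentence names something else, read every energy as electronic energy at B3LYP-D3(BJ)/def2-SVP in the gas phase and every barrier as measured from the complex of the two partners. For the bonds, bond orders are Wiberg bond orders in the IAO basis and charges are IAO charges.

How far apart are C6 and C9, and C10 and C2, partway up the climb? At 25% of the stretch of the path in which the bonds change, the electronic energy at B3LYP-D3(BJ)/def2-SVP in the gas phase is 15.2 kcal/mol above the complex of the two partners, with C6-C9 at 2.50 Å (bond order 0.13), C10-C2 at 2.25 Å (0.20).

How high is the barrier to closing C6-C9 and C10-C2? The calculation gives a barrier that comes to 18.0 kcal/mol above the complex of the two partners, in electronic energy at B3LYP-D3(BJ)/def2-SVP in the gas phase. Beside it stands a barrier that comes to 20.7 kcal/mol above the complex of the two partners, in electronic energy at ωB97M-V/def2-TZVP//B3LYP-D3(BJ)/def2-SVP in the gas phase.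

Where does the transition state lie on the way to C6-C9 and C10-C2? The transition state lies at 40% of the stretch of the path in which the bonds change. And how far have C6-C9 and C10-C2 come at that point? Early or late is judged here by the bond orders: on average the two forming bonds have come 31% of their way at the transition state (early under 40%, late over 60%), which makes it early; the place on the way, in per cent of the stretch, is a second measure. The path runs in one stage.

What do C6-C9 and C10-C2 look like past the transition state? At 76% of the stretch of the path in which the bonds change, the electronic energy at B3LYP-D3(BJ)/def2-SVP in the gas phase is 2.9 kcal/mol below the complex of the two partners, with C6-C9 at 1.96 Å (bond order 0.67), C10-C2 at 1.58 Å (0.91). From the point at 76% of that stretch the energy has 26.7 kcal/mol yet to fall to the minimum at the product end of the path. The step comes out with a -29.6 kcal/mol reaction energy between the minima at the two ends of the path, in electronic energy at B3LYP-D3(BJ)/def2-SVP in the gas phase.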